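`C[Si:8](C)(C)[O:3]/[CH:2]=[CH:9]\[CH:6]=[N:1]\C1CC1`

Which bonds change in this step, and what is the molecule on each side of it?

Three methyl groups sit on the silicon Si8, and a cyclopropyl ring sits on N1, in the step as drawn: `C[Si:8](C)(C)[O:3]/[CH:2]=[CH:9]\[CH:6]=[N:1]\C1CC1>>C[Si:8](C)(C)[N:1](C1CC1)/[CH:6]=[CH:9]\[CH:2]=[O:3]`.

The step drawn here, read from left to right, is a 1,5-shift of a silyl group from oxygen to nitrogen.

On the left stands a silyl ether of an enol that also bears an imine group. O3 is bonded to Si8 and to C2, C2 is double-bonded to C9, C9 is singly bonded to C6, and C6 is double-bonded to N1. C2, C9 and C6 each carry one hydrogen. On the right stands an aldehyde that also bears an enamine nitrogen, and the silicon sits on that nitrogen. The new bond is N1-Si8, and O3-Si8 is lost: Si8 passes from O3 to N1. The chain between these two atoms is redrawn as well. C2-O3 rises to a double bond, and C9-C2 drops to a single bond. C6-C9 rises to a double bond, and N1-C6 drops to a single bond. O3 ends as the aldehyde oxygen on C2, bonded to that carbon alone. N1 ends with three single bonds, to Si8, to C6 and to the cyclopropyl ring.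

Each reaction energy is taken between the reactant and the product, each at its lowest located minimum; the geometries come from B3LYP-D3(BJ)/def2-SVP and stay the same at both levels; all energies are electronic energies in the gas phase. For this step the calculation gives a reaction energy of 6.2 kcal/mol at M06-2X/def2-TZVP and of 5.0 kcal/mol at ωB97M-V/def2-TZVP; the shift is -1.2 kcal/mol. In this class, with 66 steps counted, the shift has its median at -1.4 kcal/mol; -2.1 kcal/mol to -0.7 kcal/mol holds eight of ten; among those counted, this step lies inside that span. Given a further step of the class, its reaction energy at M06-2X/def2-TZVP less 1.4 kcal/mol stands for the one at ωB97M-V/def2-TZVP; 0.7 kcal/mol is the margin (how far that span reaches from its median); that margin is on the change of level alone. On this step: 6.2 kcal/mol less 1.4 kcal/mol gives 4.8 kcal/mol, against 5.0 kcal/mol at ωB97M-V/def2-TZVP; the two values lie 0.2 kcal/mol apart, inside the margin.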